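`c1cc(/[C:5]([CH3:7])=[CH:4]/[CH:6]=[O:2])co1`

The reactant carries a furan ring on C5. The same carbon bears the methyl carbon C7 and is double-bonded to C4, and C4 is joined to the aldehyde carbon C6 with its oxygen O2. The methyl group and the aldehyde group stand cis across the C5-C4 double bond. The reaction as drawn is `c1cc(/[C:5]([CH3:7])=[CH:4]/[CH:6]=[O:2])co1>>c1cc([C:5](=[CH2:7])/[CH:4]=[CH:6]\[OH:2])co1`.

As drawn, from left to right, this step is a [1,5] sigmatropic shift of hydrogen from a methyl group, cis to the carbonyl group, to the oxygen of an enone or enal, giving a dienol.

H7 leaves C7 and arrives on O2: the H7-C7 bond breaks and the H7-O2 bond forms. In the same step C7-C5 rises to a double bond, C5-C4 drops to a single bond, C4-C6 rises to a double bond and C6-O2 drops to a single bond. The product has a methylene end at C7 and a hydroxyl group on C6.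

The forecaster mistook the methyl group, which is allylic, for an unactivated one, and reasoned that the transfer would break a strong carbon-hydrogen bond there. It reasoned that the forming oxygen-hydrogen bond would repay this only in part at the transition state. The forecaster thought that the hydrogen would have to bridge a planar conjugated chain. The forecaster expected the oxygen and the furan ring to ease the barrier relative to an all-carbon analogue. The forecaster reasoned that trading a carbonyl double bond for a carbon-carbon double bond and a hydroxyl group would leave the enol uphill. The forecaster expected conjugation with the furan ring to make this cost smaller than for a simple ketone.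

For the energies that follow, the level is ωB97M-V/def2-TZVP//B3LYP-D3(BJ)/def2-SVP in the gas phase, the energies are given in electronic energy and a barrier is counted from the reactant at its lowest located minimum, unless something else is named. The calculation finds a barrier that comes to 29.1 kcal/mol in electronic energy above the reactant at its lowest located minimum at ωB97M-V/def2-TZVP//B3LYP-D3(BJ)/def2-SVP in the gas phase. The blind forecast of 33.0 kcal/mol for the barrier in electronic energy above the reactant at its lowest located minimum at ωB97M-V/def2-TZVP//B3LYP-D3(BJ)/def2-SVP in the gas phase lies 3.9 kcal/mol over the calculated value.

That number is one of several for the same saddle point. With zero-point vibration included, the step has a barrier that comes to 26.5 kcal/mol in electronic energy with zero-point energy above the reactant at its lowest located minimum at ωB97M-V/def2-TZVP//B3LYP-D3(BJ)/def2-SVP in the gas phase. Thermal terms bring the enthalpy, and the step then shows a barrier that comes to 25.7 kcal/mol in enthalpy above the reactant at its lowest located minimum at ωB97M-V/def2-TZVP//B3LYP-D3(BJ)/def2-SVP in the gas phase.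

The free energy of activation is the Gibbs free energy of the saddle point minus that of the reactant, the quantity that enters the rate expression of transition-state theory.

In these terms the step has a barrier that comes to 27.5 kcal/mol in free energy (harmonic, 1 atm) above the reactant at its lowest located minimum at ωB97M-V/def2-TZVP//B3LYP-D3(BJ)/def2-SVP in the gas phase. A change of standard state gives a barrier that comes to 27.5 kcal/mol in free energy (harmonic, 1 M) above the reactant at its lowest located minimum at ωB97M-V/def2-TZVP//B3LYP-D3(BJ)/def2-SVP in the gas phase. A separate treatment of the low modes gives a barrier that comes to 27.3 kcal/mol in free energy (low modes after Grimme, 1 atm) above the reactant at its lowest located minimum at ωB97M-V/def2-TZVP//B3LYP-D3(BJ)/def2-SVP in the gas phase. With both changes the step has a barrier that comes to 27.3 kcal/mol in free energy (low modes after Grimme, 1 M) above the reactant at its lowest located minimum at ωB97M-V/def2-TZVP//B3LYP-D3(BJ)/def2-SVP in the gas phase.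

The structures can also be kept while the method of the energy changes. Level after level on the same structures (the saddle point and the minima on both sides, from B3LYP-D3(BJ)/def2-SVP), the barrier in electronic energy above the reactant at its lowest located minimum in the gas phase reads 27.5 kcal/mol at B3LYP-D3(BJ)/def2-SVP, 31.6 kcal/mol at M06-2X/6-31G(d), 25.7 kcal/mol at PBE0-D3(BJ)/def2-SVP, 25.8 kcal/mol at PBE0-D3(BJ)/def2-TZVP and 29.1 kcal/mol at ωB97M-V/def2-TZVP. Set against the level of the geometry, going from B3LYP-D3(BJ)/def2-SVP to M06-2X/6-31G(d)//B3LYP-D3(BJ)/def2-SVP, in electronic energy in the gas phase, raises the barrier, counted from the reactant at its lowest located minimum, by 4.1 kcal/mol. On the same comparison, going from B3LYP-D3(BJ)/def2-SVP to PBE0-D3(BJ)/def2-SVP//B3LYP-D3(BJ)/def2-SVP, in electronic energy in the gas phase, lowers the barrier, counted from the reactant at its lowest located minimum, by 1.8 kcal/mol. With the wider basis set, going from B3LYP-D3(BJ)/def2-SVP to PBE0-D3(BJ)/def2-TZVP//B3LYP-D3(BJ)/def2-SVP, in electronic energy in the gas phase, lowers the barrier, counted from the reactant at its lowest located minimum, by 1.7 kcal/mol.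

The step leads to the dienol. The path ends with a reaction energy of 9.9 kcal/mol in electronic energy between the minima at the two ends of the path at ωB97M-V/def2-TZVP//B3LYP-D3(BJ)/def2-SVP in the gas phase. The same path gives a reaction energy of 12.6 kcal/mol in electronic energy between the minima at the two ends of the path at B3LYP-D3(BJ)/def2-SVP in the gas phase. The two species give a reaction energy of 9.2 kcal/mol in electronic energy between the reactant and the product, each at its lowest located minimum at ωB97M-V/def2-TZVP//B3LYP-D3(BJ)/def2-SVP in the gas phase. The blind forecast of 10.0 kcal/mol for the reaction energy in electronic energy between the reactant and the product, each at its lowest located minimum at ωB97M-V/def2-TZVP//B3LYP-D3(BJ)/def2-SVP in the gas phase lies 0.8 kcal/mol over the calculated value and counts as a hit.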